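How high is the barrier when the nitrogen ring of this molecule begins to move? The drawing gives `C[NH:9][C:5](=O)[N:1]1[CH2:4][CH2:6][CH:3]([CH2:2]N(C(=O)Nc2ccc(F)c(C(F)(F)F)c2)[C@@H]2CC[C@]3(c4cccc(C#N)c4)C[C@@H]3C2)[CH2:8][CH2:7]1`. What happens here is a piperidine ring passing out of its chair. The ring runs through C7-C8-C3-C6-C4-N1, and a bond from N1 back to C7 closes it. Both geometries and energies were produced by the neural network potential OrbMol v2. Groups sit on the ring at opposite ends. N1 carries the carbonyl carbon C5, which leads on to N9 and its methyl group, making a urea. C3 carries the methylene C2, which leads to a further urea nitrogen. That nitrogen bears a carbonyl-linked amino group on a phenyl ring with fluoro and trifluoromethyl substituents, and also a cyclohexane fused to a cyclopropane, with a cyanophenyl group at the fusion. The drawing leaves several matters open. Where does C2 stand on C3 in the chair? What shape does the ring take at the far minimum? How far does the pucker of the ring change along the path? Does N1 keep its pyramid, and how far does the urea tilt about C5-N1? In the chair, C2 on C3 is equatorial. The ring starts as a chair and ends as a twist-boat. The total pucker of the ring goes from 0.57 Å in the chair to 0.60 Å at the top of the barrier and to 0.79 Å in the twist-boat. The sum of the three bond angles at N1 is about 350° in the chair, 360° at the top of the barrier and about 350° in the twist-boat. The tilt about C5-N1, counted from flat, measures about 5° at the top of the barrier. The potential imitates ωB97M-V in def2-TZVPD. The energies follow along the same path. Counting starts at the starting form, with gas-phase electronic energy. The path opens with a climb of 6.7 kcal/mol to the saddle point. The path was followed from a single starting conformer. The second minimum sits 3.6 kcal/mol above the first. The path also holds a return barrier of 3.1 kcal/mol. This is the first leg of a ring inversion; the way on to the other chair was not computed.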